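`Cl[c:3]1o[cH:1][cH:6][cH:2]1.C1COC([CH:9]=[O:4])O1>>Cl[C@@:3]12O[C@@H:1]([CH:6]=[CH:2]1)[C@@H:9](C1OCCO1)[O:4]2`

`CO[c:3]1o[cH:1][cH:6][cH:2]1.C1COC([CH:9]=[O:4])O1>>CO[C@:3]12O[C@H:1]([CH:6]=[CH:2]1)[C@H:9](C1OCCO1)[O:4]2`

The two reactions shown share their class: either one, taken from left to right as drawn, is a hetero-Diels-Alder reaction of a diene with a heterodienophile.

One group separates the two: the chlorine on C3 of the furan in the chloro member is a methoxy group, bonded through its oxygen, in the methoxy member. On the left-hand side of each reaction stand two separate molecules: the substituted furan, with C3, C2, C6, C1 and a ring oxygen in its ring, and an aldehyde whose carbonyl carbon C9, double-bonded to O4, carries a five-membered ring with two oxygens. On the right-hand side stands one bridged bicyclic molecule. Two bonds form, C1-C9 and C3-O4, and they join the two molecules. C9-O4 drops to a single bond, C1-C6 and C2-C3 each drop to a single bond, and C6-C2 rises to a double bond. In the drawn product, C1 and C3 are the bridgeheads, linked by the old ring oxygen, by C6 and C2, and by C9 and O4. The changed group sits directly on C3 on both sides, an atom whose bonds change. On the left-hand side, C3 is a ring carbon bonded to the group, the ring oxygen and C2; on the right-hand side, it is a bridgehead that also holds O4.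

Both reaction energies are defined alike: the difference between the separate, relaxed molecules of the two sides, with the left-hand side subtracted; what is compared throughout is the electronic reaction energy in the gas phase; which member has the lower, that is the more negative, reaction energy is said only for differences above 1.0 kcal/mol; the same structures, those optimised at B3LYP-D3(BJ)/def2-SVP, are used at both levels.

At B3LYP-D3(BJ)/def2-SVP, -1.0 kcal/mol is computed as the reaction energy of the chloro member, -6.8 kcal/mol as that of the methoxy member: the methoxy member is lower in reaction energy by 5.8 kcal/mol.

At B3LYP-D3(BJ)/def2-TZVP the reaction energy of the chloro member is 4.9 kcal/mol and that of the methoxy member -0.3 kcal/mol: the methoxy member is lower in reaction energy by 5.2 kcal/mol.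

On paper, the methoxy member's reaction forwards and the chloro member's backwards add up to an exchange, whose energy is the methoxy member's reaction energy less the chloro member's.

Between B3LYP-D3(BJ)/def2-SVP and B3LYP-D3(BJ)/def2-TZVP the shifts in reaction energy are +5.9 kcal/mol for the chloro member, +6.5 kcal/mol for the methoxy member: the difference goes from -5.8 kcal/mol to -5.2 kcal/mol, a change of 0.6 kcal/mol.

From 1,358 reactions of this class 1,499 pairs were formed and counted: one reaction energy shifts by 7.2 kcal/mol and a pair's difference by 0.5 kcal/mol (median sizes); in eight pairs out of ten the difference changes by 1.1 kcal/mol at most; for the 1,075 pairs that can be ranked at B3LYP-D3(BJ)/def2-SVP, the ranking at B3LYP-D3(BJ)/def2-TZVP is the same in 990, reversed in 3 and too close to call in 82; the pairs counted for the class include this pair.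

If a pair is a new one of this class, no correction is applied: the difference at B3LYP-D3(BJ)/def2-SVP is taken over at B3LYP-D3(BJ)/def2-TZVP, and eight times out of ten that misses by 1.1 kcal/mol or less; the ranking is kept in 990 of 1,075 ranked pairs; a difference changes by 0.5 kcal/mol in the median, a reaction energy on its own shifts by 7.2 kcal/mol: at least twice as much; agreement between the two settings is counted; the accuracy of either level is a separate matter.

The rule, applied to this pair, misses by 0.6 kcal/mol, within the 1.1 kcal/mol allowed; the ranking is the same both times: the methoxy member lies lower at B3LYP-D3(BJ)/def2-SVP and at B3LYP-D3(BJ)/def2-TZVP.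

How often such an estimate holds was counted on some computed cases of the class; for further cases it may hold less often.

The reaction energies are better taken from ωB97M-V/def2-TZVP, which on the same geometries gives -4.7 kcal/mol for the chloro member and -10.0 kcal/mol for the methoxy member. In electronic energy the step for the chloro member is therefore downhill, not uphill.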